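How high is the barrier for `C[C:2](=[CH2:9])/[CH:7]=[CH:8]\[CH:6]=[CH:10]/[C:1](C(F)F)=[CH2:11]>>C/[C:2]1=[CH:7]/[CH:8]=[CH:6]\[CH:10]=[C:1](\C(F)F)[CH2:11][CH2:9]1`, and does that number depend on the level of theory?

Start with the bonds. C9-C11 forms, joining the two methylene ends of the chain, and no bond has to break in the drawing. Along the chain the double bonds change places: C9-C2, C7-C8, C6-C10 and C1-C11 each drop to a single bond, while C2-C7, C8-C6 and C10-C1 each rise to a double bond. Count the atoms of the drawn product and you reach an eight-membered ring, with the methyl group on C2 and the difluoromethyl group on C1. The step drawn here, read from left to right, is an 8 pi electrocyclic ring closure of an octatetraene. The barrier is counted from the lowest conformer of the tetraene; the reactant end of the computed path is a coiled form of the chain that lies above that conformer, so a height counted from that end is smaller and is not the barrier of the reaction.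

Two questions are now open. How much energy does the saddle point cost on the way to that ring, and how much is set free at the end? And how far do those two numbers differ from one level to the next?

The saddle point and the minima on both sides were optimised at B3LYP-D3(BJ)/def2-SVP. Every further level in this answer is a single point on those same structures. What follows is electronic energy at B3LYP-D3(BJ)/def2-SVP in the gas phase, with each barrier counted from the reactant at its lowest located minimum, wherever nothing else is named. Here the step has a 6.2 kcal/mol barrier at B3LYP-D3(BJ)/def2-SVP in the gas phase, in electronic energy, above the reactant at its lowest located minimum. The end of the path brings a -20.1 kcal/mol reaction energy at B3LYP-D3(BJ)/def2-SVP in the gas phase, in electronic energy, between the reactant and the product, each at its lowest located minimum.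

Now the other names, one at a time, each with its height, its balance and its difference from our reference. Begin with M06-2X/6-31G(d). On the structures already in hand the step shows an 8.6 kcal/mol barrier at M06-2X/6-31G(d)//B3LYP-D3(BJ)/def2-SVP in the gas phase, in electronic energy, above the reactant at its lowest located minimum. The same two minima are separated by a -23.6 kcal/mol reaction energy at M06-2X/6-31G(d)//B3LYP-D3(BJ)/def2-SVP in the gas phase, in electronic energy, between the reactant and the product, each at its lowest located minimum. With B3LYP-D3(BJ)/def2-SVP as the reference, M06-2X/6-31G(d)//B3LYP-D3(BJ)/def2-SVP gives a barrier, counted from the reactant at its lowest located minimum, that is 2.4 kcal/mol higher, in electronic energy in the gas phase.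

Turn now to PBE0-D3(BJ)/def2-TZVP. The same saddle point carries a 5.9 kcal/mol barrier at PBE0-D3(BJ)/def2-TZVP//B3LYP-D3(BJ)/def2-SVP in the gas phase, in electronic energy, above the reactant at its lowest located minimum. Between the two minima lies a -23.6 kcal/mol reaction energy at PBE0-D3(BJ)/def2-TZVP//B3LYP-D3(BJ)/def2-SVP in the gas phase, in electronic energy, between the reactant and the product, each at its lowest located minimum. With B3LYP-D3(BJ)/def2-SVP as the reference, PBE0-D3(BJ)/def2-TZVP//B3LYP-D3(BJ)/def2-SVP moves the barrier, counted from the reactant at its lowest located minimum, by no more than 0.3 kcal/mol, in electronic energy in the gas phase: the two values count as about the same.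

Then comes ωB97X-D/def2-TZVP. Single-point energies on those structures yield an 8.5 kcal/mol barrier at ωB97X-D/def2-TZVP//B3LYP-D3(BJ)/def2-SVP in the gas phase, in electronic energy, above the reactant at its lowest located minimum. The reactant and product minima give a -23.5 kcal/mol reaction energy at ωB97X-D/def2-TZVP//B3LYP-D3(BJ)/def2-SVP in the gas phase, in electronic energy, between the reactant and the product, each at its lowest located minimum. With B3LYP-D3(BJ)/def2-SVP as the reference, ωB97X-D/def2-TZVP//B3LYP-D3(BJ)/def2-SVP gives a barrier, counted from the reactant at its lowest located minimum, that is 2.3 kcal/mol higher, in electronic energy in the gas phase.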